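Start with the groups in the drawing, `CC(C)(C)[C@H]1[C@H]([N+](=O)[O-])[C@@H:5]2[CH:6]=[N:7][C@H:2]1[N:3]=[N:1]2>>CC(C)(C)[C@H]1[C@H]([N+](=O)[O-])[CH:5]=[CH:6][N:7]=[CH:2]1.[N:1]#[N:3]`: the nitro group sits on the ring carbon next to C5, the tert-butyl group sits on the ring carbon next to C2, and those two carbons are bonded to each other. As drawn, from left to right, this step is a retro-Diels-Alder loss of dinitrogen from the bridged adduct of an azine and an alkene or allene. C5 and C2 are the bridgeheads of the reactant, and each carries one hydrogen. Three bridges of two atoms run between them: the carbon pair just named, C6 and N7 joined by a double bond, and N1 and N3 joined by a double bond. C5 holds N1 and C6 on its two unsaturated bridges; C2 holds N3 and N7. Two bonds break: C5-N1 and N3-C2. N1 and N3 leave as dinitrogen, and N1-N3 rises to a triple bond. In the other fragment, C5-C6 rises to a double bond, C2-N7 rises to a double bond, and N7-C6 drops to a single bond. That fragment is left with one ring, six-membered, with N7 as its nitrogen atom. In it C5 has no nitrogen neighbour, C2 has N7 as its one nitrogen neighbour, and N7-C6 links the two new double bonds. B3LYP-D3(BJ)/def2-SVP, gas phase, for energies, geometries and harmonic frequencies alike; in this class one molecule passes through the saddle point, and both barriers count from the reactant at its lowest located minimum. Vibrations keep half a quantum each even at absolute zero: the zero-point energy; its change on the way to the saddle point goes into the barrier. For this step the calculation gives 7.4 kcal/mol in electronic energy and 5.6 kcal/mol with zero-point energy: its correction is -1.8 kcal/mol. A median correction of -1.9 kcal/mol comes from 562 counted steps of the class; the range -2.0 kcal/mol to -1.7 kcal/mol covers four of five; the step told here lies inside that range. Taking 1.9 kcal/mol off the electronic barrier of each of these steps gave the one with zero-point energy to within 0.2 kcal/mol in at least four cases in five: the margin to keep. Checked on this step itself: 5.5 kcal/mol from the rule, 5.6 kcal/mol from the calculation, a distance of 0.1 kcal/mol, inside the margin.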